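Let us start with what is on the board. The reactant `O=[C:8]1[O:9][CH2:4][CH2:7]1` is a ring of four atoms: the carbonyl carbon C8, the ring oxygen O9, and the two methylene carbons C4 and C7. C8 carries an exocyclic oxygen, O9 sits between C8 and C4, and C7 joins C4 back to C8. The products are `[CH2:4]=[CH2:7]` and `O=[C:8]=[O:9]`. Two ring bonds go: C7-C8 breaks and C4-O9 breaks. The other two ring bonds stay and change character: C4-C7 rises to a double bond, and C8-O9 rises to a double bond. All four reacting atoms are the ring atoms themselves, so the transition state is a ring of four.

What would one anticipate from the drawing alone? The forecaster reasoned that a symmetric splitting of such a ring should be unfavourable, so that the two cleavages would be uneven. It thought that stretching C4-O9 would let C8 and O9 relax toward the linear triatomic product, while C4 would take on radical or cationic character that C7 could support. The forecaster judged that opening at C7-C8 would give a poorer pair of fragments. It therefore expected the carbon-oxygen bond to go before the carbon-carbon bond, through a single transition state but in two recognisable stages. The forecaster argued that cutting a carbon-oxygen bond with no outside help should be costly, and it guessed the barrier accordingly. It thought that the energy released would pull the transition state toward the reactant side, but it reasoned that the amount of bond breaking needed would push it back to the middle.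

Now we walk the path. We write down two conventions: barriers are counted from the minimum at the reactant end of the path; unless something else is named they are given in electronic energy, in the gas phase, at B3LYP-D3(BJ)/def2-SVP; and the bond orders are of Wiberg's kind, in the IAO basis.

We look at the two breaking ring bonds on the way to the top. The calculation shows that 26% into the stretch of the path in which the bonds change, the electronic energy at B3LYP-D3(BJ)/def2-SVP in the gas phase stands at 27.6 kcal/mol above the minimum at the reactant end of the path; C7-C8 is 1.64 Å long (bond order 0.83), C4-O9 is 1.90 Å long (0.68).

Where is the top? According to the calculation, the transition state comes at 54% of the stretch of the path in which the bonds change. For the climb the calculation gives a barrier of 41.0 kcal/mol in electronic energy above the minimum at the reactant end of the path at B3LYP-D3(BJ)/def2-SVP in the gas phase. Beside it stands a barrier of 44.6 kcal/mol in electronic energy above the minimum at the reactant end of the path at ωB97M-V/def2-TZVP//B3LYP-D3(BJ)/def2-SVP in the gas phase. On the height, the blind forecast of 50.0 kcal/mol for the barrier in electronic energy above the minimum at the reactant end of the path at B3LYP-D3(BJ)/def2-SVP in the gas phase came out 9.0 kcal/mol too high. On the location, the blind forecast that the transition state would be central holds: judged by how far the bond changes have come, the transition state is central.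

How do the two cleavages stand relative to each other? In the calculation, C4-O9 is half changed at 42% of the stretch of the path in which the bonds change, and C7-C8 is half changed at 55% of that stretch. On the sequence, the blind forecast that C4-O9 would change before C7-C8 along the path has the numbers leaning in its favour: they put C4-O9 ahead, though not by enough on every measure for a firm call. On the form of the path, the forecast that the path would run in two stages does not hold: the path runs in one stage.

What remains is to see where the same two contacts stand near the product end. There the calculation shows that 97% into the stretch of the path in which the bonds change, the electronic energy at B3LYP-D3(BJ)/def2-SVP in the gas phase stands at 14.8 kcal/mol above the minimum at the reactant end of the path; C7-C8 is 2.23 Å long (bond order 0.08), C4-O9 is 2.29 Å long (0.03).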